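`CC(C)[CH:1]=[C:9]=O.Fc1cc(F)cc([CH:5]=[O:2])c1`

What sits on the reacting atoms? C1 carries an isopropyl group and one hydrogen and is doubly bonded to C9, which also carries the ketene oxygen. C5 is the aldehyde carbon, doubly bonded to O2 and joined to a phenyl ring with two fluorines. The whole step as drawn is `CC(C)[CH:1]=[C:9]=O.Fc1cc(F)cc([CH:5]=[O:2])c1>>CC(C)[C@H:1]1[C:9](=O)[O:2][C@H:5]1c1cc(F)cc(F)c1`. Two bonds must form, C1-C5 and C9-O2. C1-C9 drops to a single bond, and C5-O2 drops to a single bond. The step drawn here, read from left to right, is a [2+2] cycloaddition of a ketene with a carbonyl compound to a beta-lactone.

What would a forecaster make of these groups from the structures alone? The forecaster reasoned that the isopropyl group would make the ketene somewhat less electrophilic and slow the attack of O2 on C9 slightly. The forecaster reasoned that the two fluorines would make O2 less nucleophilic and C5 more electrophilic. The forecaster judged that these effects would pull in opposite directions. It reasoned that the barrier should come from forcing two pi systems together with no catalyst to polarise the aldehyde. The forecaster reasoned that turning two pi bonds into two sigma bonds should release energy. It expected the ketene to release still more on becoming an ester carbonyl. The forecaster expected the four-membered ring and the lost aryl conjugation to give part of that back.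

Before any number can answer this, what has to be fixed? Energies are given in electronic energy at ωB97M-V/def2-TZVP//B3LYP-D3(BJ)/def2-SVP in the gas phase, unless something else is named, and a barrier is counted from the separated molecules. On that footing the calculation gives a barrier of 24.0 kcal/mol in electronic energy above the separated molecules at ωB97M-V/def2-TZVP//B3LYP-D3(BJ)/def2-SVP in the gas phase. The blind forecast of 33.0 kcal/mol for the barrier in electronic energy above the separated molecules at ωB97M-V/def2-TZVP//B3LYP-D3(BJ)/def2-SVP in the gas phase lies 9.0 kcal/mol over the calculated value.

What does that bare figure leave out? Zero-point energy is the vibrational energy that a molecule keeps even at absolute zero. With it included, the step stands at a barrier of 25.0 kcal/mol in electronic energy with zero-point energy above the separated molecules at ωB97M-V/def2-TZVP//B3LYP-D3(BJ)/def2-SVP in the gas phase. And the enthalpy? Here the answer is a barrier of 24.6 kcal/mol in enthalpy above the separated molecules at ωB97M-V/def2-TZVP//B3LYP-D3(BJ)/def2-SVP in the gas phase. And the free energy? The first answer is a barrier of 37.6 kcal/mol in free energy (harmonic, 1 atm) above the separated molecules at ωB97M-V/def2-TZVP//B3LYP-D3(BJ)/def2-SVP in the gas phase. The low modes are a separate question, and their treatment brings a barrier of 38.9 kcal/mol in free energy (low modes after Grimme, 1 atm) above the separated molecules at ωB97M-V/def2-TZVP//B3LYP-D3(BJ)/def2-SVP in the gas phase. The standard state must also be named. The harmonic route then arrives at a barrier of 35.7 kcal/mol in free energy (harmonic, 1 M) above the separated molecules at ωB97M-V/def2-TZVP//B3LYP-D3(BJ)/def2-SVP in the gas phase. The low-mode route arrives at a barrier of 37.1 kcal/mol in free energy (low modes after Grimme, 1 M) above the separated molecules at ωB97M-V/def2-TZVP//B3LYP-D3(BJ)/def2-SVP in the gas phase.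

Does the figure depend on the method applied to the same geometries? The barrier in electronic energy above the separated molecules in the gas phase, always with the saddle point and the minima on both sides as optimised at B3LYP-D3(BJ)/def2-SVP, comes to 18.9 kcal/mol at B3LYP-D3(BJ)/def2-SVP, 17.5 kcal/mol at B3LYP-D3(BJ)/6-31G(d), 21.7 kcal/mol at B3LYP-D3(BJ)/def2-TZVP, 24.9 kcal/mol at M06-2X/def2-TZVP and 24.0 kcal/mol at ωB97M-V/def2-TZVP. How far does each stand from the method of the geometry itself? Taken one at a time, set against B3LYP-D3(BJ)/def2-SVP, B3LYP-D3(BJ)/6-31G(d)//B3LYP-D3(BJ)/def2-SVP lowers the barrier, counted from the separated molecules, by 1.4 kcal/mol, both in electronic energy in the gas phase. Next, set against B3LYP-D3(BJ)/def2-SVP, B3LYP-D3(BJ)/def2-TZVP//B3LYP-D3(BJ)/def2-SVP raises the barrier, counted from the separated molecules, by 2.9 kcal/mol, both in electronic energy in the gas phase. Last, set against B3LYP-D3(BJ)/def2-SVP, M06-2X/def2-TZVP//B3LYP-D3(BJ)/def2-SVP raises the barrier, counted from the separated molecules, by 6.1 kcal/mol, both in electronic energy in the gas phase.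

Where does the step lead, and from what point is that counted? One answer is a -25.4 kcal/mol reaction energy in electronic energy between the minima at the two ends of the path at B3LYP-D3(BJ)/def2-SVP in the gas phase. A second answer is a -28.6 kcal/mol reaction energy in electronic energy between the minima at the two ends of the path at ωB97M-V/def2-TZVP//B3LYP-D3(BJ)/def2-SVP in the gas phase. A third answer is a -32.6 kcal/mol reaction energy in electronic energy between the separate, relaxed molecules of the two sides at ωB97M-V/def2-TZVP//B3LYP-D3(BJ)/def2-SVP in the gas phase. The blind forecast of -19.0 kcal/mol for the reaction energy in electronic energy between the separate, relaxed molecules of the two sides at ωB97M-V/def2-TZVP//B3LYP-D3(BJ)/def2-SVP in the gas phase lies 13.6 kcal/mol over the calculated value.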